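`[CH:9]#[N+:4][CH2-:8].COC[C:1]#[CH:2]`

Methoxymethyl in one alkyne, isopropyl in the other, and in both the group sits right on C1, a carbon that gains a bond. In methoxymethyl the carbon on C1 carries the ether oxygen; in isopropyl the carbon on C1 carries two methyl groups. Both reactions use the dipole `C#[N+][CH2-]`, a nitrile ylide. The methoxymethyl member is drawn `[CH:9]#[N+:4][CH2-:8].COC[C:1]#[CH:2]>>COC[C:1]1=[CH:2][CH2:8][N:4]=[CH:9]1` and the isopropyl member `[CH:9]#[N+:4][CH2-:8].CC(C)[C:1]#[CH:2]>>CC(C)[C:1]1=[CH:2][CH2:8][N:4]=[CH:9]1`. In each, C9-C1 forms and C8-C2 forms. The product drawn for methoxymethyl, `COCC1=CCN=C1`, has a five-membered ring.

The forecaster reasoned that the filled orbital of the dipole would act on the empty orbital of the alkyne. The forecaster expected isopropyl to donate weakly into the alkyne and to stand in the way of C9 at C1. Methoxymethyl should withdraw inductively, and it should lower the accepting orbital and leave C2 more open to C8. The forecaster also mistakenly took methoxymethyl to branch one bond further out from C1, though the group is unbranched. All of this should pull the same way, and each effect should be weak with neither group conjugated to the triple bond. The forecaster concluded that methoxymethyl would have the lower barrier and that the gap would stay just above the threshold for calling the two distinct.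

Unless the sentence names something else, read every energy as electronic energy at ωB97M-V/def2-TZVP on geometries from B3LYP-D3(BJ)/def2-SVP in the gas phase and every barrier as measured from the separated molecules. The blind forecast that the methoxymethyl member would have the lower barrier holds: the barrier in electronic energy above the separated molecules at ωB97M-V/def2-TZVP//B3LYP-D3(BJ)/def2-SVP in the gas phase for the methoxymethyl member, 6.9 kcal/mol, is lower than that for the isopropyl member, 9.4 kcal/mol. On the size of the gap, the blind forecast of 1.2 kcal/mol for the gap by which the methoxymethyl member would lie below the other, both barriers taken in electronic energy above the separated molecules at ωB97M-V/def2-TZVP//B3LYP-D3(BJ)/def2-SVP in the gas phase, came out 1.3 kcal/mol too small, which counts as a hit. Side by side, the barrier in electronic energy above the separated molecules at ωB97M-V/def2-TZVP//B3LYP-D3(BJ)/def2-SVP in the gas phase of the isopropyl member lies 2.5 kcal/mol above that of the methoxymethyl member.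

Now the transition states. Bond orders are Wiberg bond orders in the IAO basis and charges are IAO charges, at B3LYP-D3(BJ)/def2-SVP. The bond at the changed atom is C9-C1, and its partner at the far end of the alkyne is C8-C2. For these two, at the transition state of the isopropyl member, C8-C2 and C9-C1 are about equally far along. On the position along the path, the transition state is early in both members. Then the rest of the saddle point: the two members are about the same in the mean share of their change in bond order that the two forming bonds have made, the charge on C9, the charge on C8, the charge on C1, the charge on C2 and the synchronicity, all at the transition state.

At the end of the path, with the ring closed, the reaction energy in electronic energy between the separate, relaxed molecules of the two sides at ωB97M-V/def2-TZVP//B3LYP-D3(BJ)/def2-SVP in the gas phase for the isopropyl member, -94.6 kcal/mol, is higher than that for the methoxymethyl member, -96.3 kcal/mol. Back at the level of the geometries, the barrier in electronic energy above the separated molecules at B3LYP-D3(BJ)/def2-SVP in the gas phase for the isopropyl member, 7.2 kcal/mol, is higher than that for the methoxymethyl member, 4.7 kcal/mol.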